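Take the reaction `CS[C:1]([O:8][CH2:2][CH:9]=[CH2:5])=[S:6]>>CS[C:1](=[O:8])[S:6][CH2:5][CH:9]=[CH2:2]` and start with the bonds that have to be made and broken. S6-C5 forms. O8-C2 breaks. The step drawn here, read from left to right, is a concerted [3,3] rearrangement of an O-allylic thiono compound to the S-allylic thiolo compound.

What are you looking at on the left-hand side? A central carbon, C1, carrying three heteroatoms. S6 is doubly bonded to it, O8 is singly bonded to it, and a third atom, a sulfur that carries a methyl group, is singly bonded to it as well. From O8 a chain of three carbons runs out: C2 is a methylene carbon bonded to O8, C9 is a carbon with one hydrogen, and C5 is a methylene end, joined to C9 by a double bond. The allyl group is therefore bonded through oxygen, and S6 carries no other group.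

And on the right-hand side? C1 carries the same three heteroatoms, but now O8 is the doubly bonded one and S6 is singly bonded. The allyl group is bonded to S6, and it is bonded there through C5, the other end of the chain. C2 is now the methylene end, joined to C9 by a double bond.

What else has to change in the same step? C1-O8 rises to a double bond and S6-C1 drops to a single bond. C2-C9 rises to a double bond and C9-C5 drops to a single bond. Look at what each heteroatom trades: O8 exchanges its bond to C2 for a second bond to C1, and S6 exchanges its second bond to C1 for a bond to C5.

Which groups sit on or next to the reacting atoms? The sulfur with its methyl group sits on C1 and stays bonded there on both sides of the arrow. C2 and C5 each bear two hydrogens and C9 bears one hydrogen, so the allyl chain carries no substituent. The methyl group stands one sulfur away from C1.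

Now trace the reacting atoms in order: C1, O8, C2, C9, C5 and S6. At the saddle point they form a ring of six atoms, lying roughly as in the boat form of cyclohexane. Where on the path does that saddle point lie, and where does this step stand among its like?

At B3LYP-D3(BJ)/def2-SVP in the gas phase: electronic energies, counted from the minimum at the reactant end of the path; a bond's progress is the share made of its change in Wiberg bond order between the path's two ends. 26.1 kcal/mol up to the saddle point, -10.9 kcal/mol from end to end of the path. The saddle point has S6-C5 at 2.58 Å (bond order 0.31) and O8-C2 at 1.91 Å (bond order 0.41). The 205 steps of its class, computed alike, have a median of 42% for how far the two forming and breaking bonds have come at the saddle point, and eight of ten lie between 40% and 44%; here it is 43% on the mean: this step lies at the upper edge of that span, within a point of its end. Of these steps the half with a reaction energy of -11.7 kcal/mol or under has its saddle points at a median of 41%, the other half at 43%: 2 points apart, the more downhill half the less far along, but step by step the tie is weak (a correlation of +0.47 between reaction energy and progress; under +0.50): in this class the two halves do not part clearly; this step is of the less downhill half. Three classes computed alike, in the order of their median reaction energies, each with that median and with the median of how far the bonds have come at its saddle points: a 1,3-dipolar cycloaddition of a nitrile oxide to an alkyne, 158 steps: -76.0 kcal/mol, 18%; this step's class, 205 steps: -11.7 kcal/mol, 42%; a 1,5-shift of a silyl group between the two oxygens of a silyl enol ether of a 1,3-dicarbonyl compound, 49 steps: +0.7 kcal/mol, 50%. Of every 100 steps of this step's class 0 have the bond in S6-C5's place further along at the saddle point, 77 the one in O8-C2's place, and in 23 the two are level or no call can be made; in this step O8-C2 is the further along. Within 2 points of the median of this step's class: there lie eight of ten or more of its steps, and so much a next step of the class has to allow for.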